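Let us start with the bonds. In `CO[C:1]1=[CH:4][CH2:2][S:9](=O)(=O)[CH2:5]1` two bonds to sulfur have to go: C2-S9 breaks, and C5-S9 breaks. Both carbons are methylene groups of a five-membered ring, and the sulfur between them carries two oxygens. What leaves is `O=S=O`, and what stays is the open chain `CO[C:1]([CH:4]=[CH2:2])=[CH2:5]`. Along the carbon skeleton the drawn bonds shift as well. C2-C4 rises to a double bond, C1-C5 rises to a double bond, and C4-C1 drops to a single bond. The methoxy group stands on C1 throughout, so the two ends that let go of sulfur are not alike as drawn.

Now we write the questions on the board. How high is the saddle point above the ring? And when one of us says "the barrier" of this step, which number do we mean?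

We fix our convention at this point: what follows is electronic energy at ωB97M-V/def2-TZVP on geometries from B3LYP-D3(BJ)/def2-SVP in the gas phase wherever nothing else is named, with each barrier counted from the reactant at its lowest located minimum.

For the bare climb the calculation finds a 34.4 kcal/mol barrier in electronic energy above the reactant at its lowest located minimum at ωB97M-V/def2-TZVP//B3LYP-D3(BJ)/def2-SVP in the gas phase. That is the surface itself, with the nuclei held still. Next we let the nuclei vibrate, and going from electronic energy to electronic energy with zero-point energy at B3LYP-D3(BJ)/def2-SVP in the gas phase lowers the barrier, counted from the reactant at its lowest located minimum, by 1.9 kcal/mol. With that correction in place we have a 32.5 kcal/mol barrier in electronic energy with zero-point energy above the reactant at its lowest located minimum at ωB97M-V/def2-TZVP//B3LYP-D3(BJ)/def2-SVP in the gas phase.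

What do the thermal terms do to it? For the next kind, going from electronic energy to enthalpy at B3LYP-D3(BJ)/def2-SVP in the gas phase lowers the barrier, counted from the reactant at its lowest located minimum, by 1.6 kcal/mol. On the board that becomes a 32.8 kcal/mol barrier in enthalpy above the reactant at its lowest located minimum at ωB97M-V/def2-TZVP//B3LYP-D3(BJ)/def2-SVP in the gas phase.

Then comes the quantity that we want for a rate. The free energy of activation is the difference in free energy between the saddle point and the starting minimum, and it is the quantity that enters the exponent of the rate expression in transition state theory. The computed value is a 32.0 kcal/mol barrier in free energy (harmonic, 1 atm) above the reactant at its lowest located minimum at ωB97M-V/def2-TZVP//B3LYP-D3(BJ)/def2-SVP in the gas phase. Seen from the bare climb, going from electronic energy to free energy (harmonic, 1 atm) at B3LYP-D3(BJ)/def2-SVP in the gas phase lowers the barrier, counted from the reactant at its lowest located minimum, by 2.4 kcal/mol.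

Two choices remain. One is how the soft vibrations are handled. With the other treatment we obtain a 32.0 kcal/mol barrier in free energy (low modes after Grimme, 1 atm) above the reactant at its lowest located minimum at ωB97M-V/def2-TZVP//B3LYP-D3(BJ)/def2-SVP in the gas phase. The other choice is the standard state, and here one molecule goes to one saddle point, as the structures show. How does the number look at the other standard state? We close the column with a 32.0 kcal/mol barrier in free energy (harmonic, 1 M) above the reactant at its lowest located minimum at ωB97M-V/def2-TZVP//B3LYP-D3(BJ)/def2-SVP in the gas phase.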